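Groups first, on the structures as drawn: `C/[N:1]=[N+:7](\C)[N-:9]C.C/[CH:4]=[CH:6]\C>>C[N:1]1[N:7](C)[N:9](C)[C@H:6](C)[C@@H:4]1C`. N1 is double-bonded to N7. N7 carries the positive charge and N9 the negative one. Each of N1, N7 and N9 bears a methyl group. C4 and C6 each bear a methyl group and a hydrogen. Two bonds must form: N1-C4 and N9-C6. C4-C6 drops to a single bond. N1-N7 drops to a single bond. The product is a ring of five atoms, three nitrogens and two carbons.

The step drawn here, read from left to right, is a 1,3-dipolar cycloaddition of an azimine to an alkene.

What should the height be? The forecaster reasoned that the dipole would be reactive, with only methyl groups on its end nitrogens. The forecaster judged the alkene unactivated as well. It thought neither partner ideally matched. It expected a barrier above the range of well-matched cycloadditions. And the energy of the whole step? The forecaster reasoned that the alkene pi bond and a nitrogen-nitrogen pi bond would be the price of the new sigma bonds. It argued that losing the dipole's delocalization would reduce the payoff. Three adjacent nitrogen lone pairs in one ring should reduce it further. The step should still run clearly downhill.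

Now I need an energy, and I fix its terms at once: unless something else is named, an energy here is an electronic energy at ωB97M-V/def2-TZVP on geometries from B3LYP-D3(BJ)/def2-SVP in the gas phase, and a barrier is counted from the separated molecules. The path computed for this step runs through the endo saddle point, though the exo one is lower in energy. I start from the bare saddle point. The calculation gives a 29.2 kcal/mol barrier in electronic energy above the separated molecules at ωB97M-V/def2-TZVP//B3LYP-D3(BJ)/def2-SVP in the gas phase. On the height of this climb, the blind forecast of 17.0 kcal/mol for the barrier in electronic energy above the separated molecules at ωB97M-V/def2-TZVP//B3LYP-D3(BJ)/def2-SVP in the gas phase lies 12.2 kcal/mol under the calculated value.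

I go on, one kind of energy at a time. Zero-point energy is my next stop. With it I have a 30.4 kcal/mol barrier in electronic energy with zero-point energy above the separated molecules at ωB97M-V/def2-TZVP//B3LYP-D3(BJ)/def2-SVP in the gas phase. The enthalpy of activation is the heat that must go in to bring the starting molecules to the saddle point at constant pressure. Here I write down a 29.7 kcal/mol barrier in enthalpy above the separated molecules at ωB97M-V/def2-TZVP//B3LYP-D3(BJ)/def2-SVP in the gas phase. Free energy is next, in its harmonic form. I reach a 43.3 kcal/mol barrier in free energy (harmonic, 1 atm) above the separated molecules at ωB97M-V/def2-TZVP//B3LYP-D3(BJ)/def2-SVP in the gas phase. Then I change the treatment of the low modes. That step brings me to a 43.6 kcal/mol barrier in free energy (low modes after Grimme, 1 atm) above the separated molecules at ωB97M-V/def2-TZVP//B3LYP-D3(BJ)/def2-SVP in the gas phase. The standard state remains. The harmonic form now stands at a 41.4 kcal/mol barrier in free energy (harmonic, 1 M) above the separated molecules at ωB97M-V/def2-TZVP//B3LYP-D3(BJ)/def2-SVP in the gas phase. The Grimme form stands at a 41.7 kcal/mol barrier in free energy (low modes after Grimme, 1 M) above the separated molecules at ωB97M-V/def2-TZVP//B3LYP-D3(BJ)/def2-SVP in the gas phase.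

Now the zero. Up to here I counted from the separated molecules. The two partners also form a complex, and I count from it next. I get a 19.2 kcal/mol barrier in electronic energy above the complex of the two partners at ωB97M-V/def2-TZVP//B3LYP-D3(BJ)/def2-SVP in the gas phase. Beside it I put a 22.8 kcal/mol barrier in free energy (low modes after Grimme, 1 atm) above the complex of the two partners at ωB97M-V/def2-TZVP//B3LYP-D3(BJ)/def2-SVP in the gas phase. How far apart do the two zeros lie? Counted from the complex of the two partners the barrier in electronic energy at B3LYP-D3(BJ)/def2-SVP in the gas phase is 8.8 kcal/mol lower than counted from the separated molecules. Keep basis-set superposition in mind: with a double-zeta basis, partners that sit close use each other's basis functions, so the complex and the saddle point both come out a few kcal/mol too low relative to the separated molecules.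

Now I turn to where the step leads. I note a reaction energy of -25.9 kcal/mol in electronic energy between the minima at the two ends of the path at B3LYP-D3(BJ)/def2-SVP in the gas phase. I get a reaction energy of -30.0 kcal/mol in electronic energy between the minima at the two ends of the path at ωB97M-V/def2-TZVP//B3LYP-D3(BJ)/def2-SVP in the gas phase. I also have a reaction energy of -34.8 kcal/mol in electronic energy between the separate, relaxed molecules of the two sides at ωB97M-V/def2-TZVP//B3LYP-D3(BJ)/def2-SVP in the gas phase. The blind forecast of -27.0 kcal/mol for the reaction energy in electronic energy between the separate, relaxed molecules of the two sides at ωB97M-V/def2-TZVP//B3LYP-D3(BJ)/def2-SVP in the gas phase lies 7.8 kcal/mol over the calculated value.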